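What changes, bond by bond, when this nitro compound on a seven-membered ring comes apart into two molecules?

Start with the drawing and the groups at its reacting atoms: `c1coc([C@@:3]2([N+:5](=[O:2])[O-:8])CCCCC[CH2:1]2)c1>>[O:2]=[N:5][OH:8].c1coc([C:3]2=[CH:1]CCCCC2)c1`.

The step drawn here, read from left to right, is a five-centre loss of nitrous acid from a nitroalkane.

The reactant, `[O:2]=[N+:5]([O-:8])[C:3]1(c2ccco2)CCCCC[CH2:1]1`, is built on a saturated seven-membered carbon ring. C3 is a ring carbon with no hydrogen of its own: it carries the nitro group through N5, and a furan ring through the furan carbon next to the furan oxygen. Beside it in the ring stands C1, a methylene carbon, and H1 is one of the two hydrogens on C1. The nitro group is drawn with a formal plus charge on N5 and a formal minus charge on O8, and O2 is its doubly bonded oxygen. The five centres are H1, C1, C3, N5 and O8, in that order along the drawn chain.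

The product side holds two neutral molecules. One is nitrous acid, `[O:2]=[N:5][OH:8]`, in which N5 has no formal charge. The other is `[CH:1]1=[C:3](c2ccco2)CCCCC1`, a cycloheptene. One bond is new, H1-O8, and it stands on the oxygen that bore the formal minus charge. Two bonds are gone: H1-C1 and C3-N5. C1-C3 rises to a double bond, and C1 is left with one hydrogen.

Throughout this class one molecule becomes two; energies, geometries and harmonic frequencies alike come from B3LYP-D3(BJ)/def2-SVP, gas phase; for both reaction energies the reactant side's energy is taken off the product side's: a difference between the separate, relaxed molecules of the two sides.

The correction of this step is -3.8 kcal/mol: its reaction energy is 17.3 kcal/mol in electronic energy and 13.5 kcal/mol with zero-point energy.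

The correction is a change in zero-point energy, the energy that every vibration keeps even at absolute zero: where one molecule splits, some of its vibrations turn into translation and rotation of the two parts, which takes from the product side's zero-point energy.

Class aside, over 8,144 computed steps in which one molecule becomes two, none larger than 24 non-hydrogen atoms, the corrections have their median at -3.8 kcal/mol; -5.0 kcal/mol to -2.4 kcal/mol holds four in five; for any such step of a class not counted here: take 3.8 kcal/mol off its electronic reaction energy; margin 1.4 kcal/mol.

In this one class 66 steps are counted: median correction -4.3 kcal/mol, four fifths of them between -4.7 kcal/mol and -3.8 kcal/mol; this step's own correction lies at the upper end of that range.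

On a further step of the class the estimate of the reaction energy with zero-point energy is its electronic reaction energy less 4.3 kcal/mol, give or take 0.5 kcal/mol, that range's farthest reach from its median; the two margins come from how far the corrections scatter; the error of the level itself is in neither.

On this step the rule by the count of molecules gives 13.5 kcal/mol, which is the computed value to the tenth.

By the class's median, 17.3 kcal/mol less 4.3 kcal/mol, the estimate for this step is 13.0 kcal/mol: a gap of 0.5 kcal/mol to the computed 13.5 kcal/mol, inside the class's margin of 0.5 kcal/mol; here the coarser rule comes nearer.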